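Bonds first, on this gold step: `[Au+:4]<-1(<-[C:1](CN[C:5](C[C@H](c2ccc(OCc3cc(OC)ccc3)cc2)C#CC)=[O:3])#[CH:2]1)<-[P](C(C)C)(C(C)C)C(C)C>>[Au:4](<-[P](C(C)C)(C(C)C)C(C)C)/[CH:2]=[C:1]1/[O:3][C:5](=[NH+]C1)C[C@H](c1ccc(OCc2cccc(OC)c2)cc1)C#CC`

In the drawing C1-O3 forms while Au4-C1 breaks. The step is the attack of an amide oxygen on an alkyne bound to gold. At the start Au4 carries triisopropylphosphine, together with the alkyne, held side-on through C1 and C2. OrbMol v2 (a neural network potential) provided both energies and geometries. The system carries one positive charge overall, and the counterion was left out. C2 carries a hydrogen, C1 is bonded to a methylene on the amide nitrogen, and C5 carries O3, which gives a five-membered ring once O3 reaches C1.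

The forecaster had the drawing, the kind of step, the method and a note on the starting form, but no number. The forecaster took triisopropylphosphine as a strong donor opposite the alkyne, one that left the metal somewhat less electrophilic but the alkyne still well activated, with its bulk away from the ring-forming region. With a terminal alkyne, it reasoned, gold slid readily towards C2 while C1 took on positive character, and it judged that this favoured attack at C1 by O3 in the exo sense. It expected that the amide first had to rotate to bring O3 near C1, and that contacts between the cation and the electron-rich aryl groups or the amide might also stabilise the starting form, and it judged that both added to the barrier. The forecaster reasoned that the final form gained a strong carbon-oxygen bond, a gold-carbon sigma bond and a cation with its charge spread across oxygen, carbon and nitrogen. It judged that ring strain and the lost amide resonance took back part of that gain, which pointed to moderate exothermicity. The forecaster placed the saddle point early to central, with C1-O3 still long and gold slipped well towards C2.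

OrbMol v2 was fitted to ωB97M-V/def2-TZVPD, and a small network taught at that level on similar steps corrected the electronic energies. Here is the energy profile. The zero is the first minimum, with gas-phase electronic energy. The step needs a climb of 3.3 kcal/mol to the saddle point. One starting conformer stands behind the barrier. The guess of 11.0 kcal/mol for the barrier turned out 7.7 kcal/mol too high. The second minimum sits 12.5 kcal/mol below the first, and the profile also holds an activation barrier of 15.8 kcal/mol for the way back. The forecast of -13.0 kcal/mol for end minus start was 0.5 kcal/mol too low.

Now the distances. C1-O3 is 2.17 Å at the top of the barrier and 1.47 Å in the final form. The guess for C1-O3 at the transition state, 2.05 Å, proved 0.12 Å too short. Au4-C1 passes from 2.36 Å in the starting form to 2.83 Å at the top of the barrier and to 3.03 Å in the final form. For Au4-C1 at the saddle the forecast stood at 2.68 Å, 0.15 Å too short. At the top of the barrier Au4-C2 comes to 2.12 Å; it is 2.21 Å in the starting form and 2.06 Å in the final form. The angle Au4-C2-C1 runs from 81° in the starting form to 112° at the top of the barrier and to 127° in the final form. C2-C1 is 1.22 Å in the starting form, 1.24 Å at the top of the barrier and 1.31 Å in the final form, and O3-C5 comes to 1.23 Å at the top of the barrier, against 1.21 Å in the starting form and 1.29 Å in the final form.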